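Notes to self: the ring of five reacting atoms at the transition state is where the bonds change, and the whole step is `Clc1ccc(/[CH:5]=[S+:3]/[O-:9])cc1.c1cc([C:8]#[CH:4])co1>>Clc1ccc([C@@H:5]2[S:3][O:9][CH:4]=[C:8]2c2ccoc2)cc1`. Going round that ring: C5, S3, O9, C4, C8. As drawn, from left to right, this step is a 1,3-dipolar cycloaddition of a sulfine (a thiocarbonyl oxide) to an alkyne.

Reading the left side: `[O-:9]/[S+:3]=[CH:5]/c1ccc(Cl)cc1` has the chlorophenyl group and a hydrogen on C5, a double bond from C5 to S3, a formal plus on S3 and a formal minus on O9. Its partner `[CH:4]#[C:8]c1ccoc1` has the furan ring on C8, and C4 is the alkyne end that carries hydrogen. On the right, `Clc1ccc([C@@H:5]2[S:3][O:9][CH:4]=[C:8]2c2ccoc2)cc1` has a closed ring, with the formal charges gone. Two bonds form, C5-C8 and O9-C4. C5-S3 drops to a single bond, and C8-C4 drops to a double bond.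

That is one saddle point, and what I want pinned down is what "the barrier" means for it. How high is it in bare electronic energy? Which way does each added term move it, and how far? Where does it stand once the low modes and the standard state are changed? And where does the path end?

Bookkeeping: energies are given in electronic energy at ωB97M-V/def2-TZVP//B3LYP-D3(BJ)/def2-SVP in the gas phase, unless something else is named, and a barrier is counted from the separated molecules. As the starting point, the step carries a 20.1 kcal/mol barrier in electronic energy above the separated molecules at ωB97M-V/def2-TZVP//B3LYP-D3(BJ)/def2-SVP in the gas phase.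

Zero-point energy comes next, and with it the step has a 21.1 kcal/mol barrier in electronic energy with zero-point energy above the separated molecules at ωB97M-V/def2-TZVP//B3LYP-D3(BJ)/def2-SVP in the gas phase. As a shift, going from electronic energy to electronic energy with zero-point energy at B3LYP-D3(BJ)/def2-SVP in the gas phase moves the barrier, counted from the separated molecules, by 1.0 kcal/mol, which counts as about the same. Enthalpy is the next kind, where the calculation gives a 20.6 kcal/mol barrier in enthalpy above the separated molecules at ωB97M-V/def2-TZVP//B3LYP-D3(BJ)/def2-SVP in the gas phase. For that move, going from electronic energy to enthalpy at B3LYP-D3(BJ)/def2-SVP in the gas phase moves the barrier, counted from the separated molecules, by 0.5 kcal/mol, which counts as about the same.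

The free energy of activation is the difference in Gibbs free energy between the transition state and the reactants, the quantity that enters a rate expression.

The harmonic treatment gives a 35.0 kcal/mol barrier in free energy (harmonic, 1 atm) above the separated molecules at ωB97M-V/def2-TZVP//B3LYP-D3(BJ)/def2-SVP in the gas phase. Seen as a shift, going from electronic energy to free energy (harmonic, 1 atm) at B3LYP-D3(BJ)/def2-SVP in the gas phase raises the barrier, counted from the separated molecules, by 14.9 kcal/mol. With the low modes handled after Grimme, the step shows a 35.6 kcal/mol barrier in free energy (low modes after Grimme, 1 atm) above the separated molecules at ωB97M-V/def2-TZVP//B3LYP-D3(BJ)/def2-SVP in the gas phase. Seen the same way, going from electronic energy to free energy (low modes after Grimme, 1 atm) at B3LYP-D3(BJ)/def2-SVP in the gas phase raises the barrier, counted from the separated molecules, by 15.5 kcal/mol.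

The standard state is the last thing to change. On the harmonic side the step then has a 33.1 kcal/mol barrier in free energy (harmonic, 1 M) above the separated molecules at ωB97M-V/def2-TZVP//B3LYP-D3(BJ)/def2-SVP in the gas phase. With the Grimme low modes it has a 33.7 kcal/mol barrier in free energy (low modes after Grimme, 1 M) above the separated molecules at ωB97M-V/def2-TZVP//B3LYP-D3(BJ)/def2-SVP in the gas phase.

Where does the step lead? The path ends with a -45.2 kcal/mol reaction energy in electronic energy between the minima at the two ends of the path at ωB97M-V/def2-TZVP//B3LYP-D3(BJ)/def2-SVP in the gas phase. The geometry level gives a -52.4 kcal/mol reaction energy in electronic energy between the minima at the two ends of the path at B3LYP-D3(BJ)/def2-SVP in the gas phase.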